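Let us start with what the forecaster has on the board: the two structures, the bonds that change, the level and the medium. It has no number of the calculation, neither an energy nor a length. So we stand where it stands and look at the drawing first.

The step on the board is `c1ccc([N+:6](=[CH2:1])[O-:2])cc1.C[C:5]#[C:8]C(F)F>>C[C:5]1=[C:8](C(F)F)[O:2][N:6](c2ccccc2)[CH2:1]1`.

As drawn, from left to right, this step is a 1,3-dipolar cycloaddition of a nitrone to an alkyne.

Partner A is `[CH2:1]=[N+:6]([O-:2])c1ccccc1`, which bears C1, O2 and N6, and partner B is `C[C:5]#[C:8]C(F)F`, which bears C5 and C8.

Let us read the drawing slowly. In partner A the methylene carbon C1 is double-bonded to N6, and N6 carries the phenyl ring and O2, with a formal positive charge on N6 and a formal negative charge on O2. In partner B a triple bond joins C5, which bears a methyl group, to C8, which bears the difluoromethyl group. Two bonds form, C1-C5 and O2-C8. They close a five-membered ring, the C1-N6 double bond becomes single, and the product keeps a double bond between C5 and C8.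

Now the forecaster's line of thought. The forecaster mistook the unsubstituted C1 for the more nucleophilic end of the three-atom chain; in a nitrone that end is the oxygen. The forecaster argued that the difluoromethyl group on C8 would pull electron density out of the triple bond. The forecaster then took C8 for the more electron-poor site (probably a mistake, as such a group tends to leave the far carbon, C5, the poorer one), and expected C1-C5 to be the shorter of the two forming bonds at the transition state. Partner B would have to bend appreciably out of its linear shape, and the forecaster judged that the methyl group on C5 would add mild resistance. The forecaster expected the barrier, counted from the complex of the two partners, to reflect that cost. Both forming bonds should still be long at the transition state, and that should place it on the early side of the path.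

With that on the board, we turn to the calculation. The path runs in one stage. Before any energy, we fix our terms: the level is ωB97M-V/def2-TZVP//B3LYP-D3(BJ)/def2-SVP in the gas phase, the energies are given in electronic energy and a barrier is counted from the complex of the two partners, unless something else is named.

How high is the climb? The calculation gives a barrier that comes to 15.3 kcal/mol in electronic energy above the complex of the two partners at ωB97M-V/def2-TZVP//B3LYP-D3(BJ)/def2-SVP in the gas phase. The blind forecast of 18.0 kcal/mol for the barrier in electronic energy above the complex of the two partners at ωB97M-V/def2-TZVP//B3LYP-D3(BJ)/def2-SVP in the gas phase came out 2.7 kcal/mol too high.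

Over the whole step we then have a reaction energy that comes to -46.6 kcal/mol in electronic energy between the minima at the two ends of the path at ωB97M-V/def2-TZVP//B3LYP-D3(BJ)/def2-SVP in the gas phase.

What do the two partners bring to the encounter? Partner A has the HOMO of partner A at -6.2 eV at B3LYP-D3(BJ)/def2-SVP and the LUMO of partner A at -1.6 eV at B3LYP-D3(BJ)/def2-SVP. Partner B has the HOMO of partner B at -7.8 eV at B3LYP-D3(BJ)/def2-SVP and the LUMO of partner B at 0.2 eV at B3LYP-D3(BJ)/def2-SVP. Across the two partners, the gap from the HOMO of partner A to the LUMO of partner B at B3LYP-D3(BJ)/def2-SVP, 6.4 eV, and the gap from the HOMO of partner B to the LUMO of partner A at B3LYP-D3(BJ)/def2-SVP, 6.3 eV, are about the same.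

Next we go to the saddle point and take the forming bonds one at a time. The optimised structure has a C1-C5 distance of 2.20 Å at the transition state. The forecast of 2.15 Å for C1-C5 came out 0.05 Å too short, which counts as a hit. On the other side of the ring we find an O2-C8 distance of 2.14 Å. The forecast of 2.32 Å for O2-C8 came out 0.18 Å too long. The guess that C1-C5 would be the shorter forming bond did not hold. Once the ring is closed, the computed structure has a C1-C5 distance of 1.52 Å at the product end of the path and an O2-C8 distance of 1.38 Å.

A definition goes on the board here: by bond order is meant the Wiberg bond order in the IAO basis, by charge the IAO charge, at B3LYP-D3(BJ)/def2-SVP.

How much charge crosses between the partners? Partner A has given up 0.03 e of charge at the transition state, and partner B has taken up 0.03 e of charge at the transition state. We can also look atom by atom, setting the start of the path beside the saddle point. At C1 the path starts with -0.26 e on C1 at the reactant end of the path and arrives at -0.19 e on C1 at the transition state. At O2 we set -0.51 e on O2 at the reactant end of the path beside -0.43 e on O2 at the transition state. Over on partner B, C5 goes from 0.00 e on C5 at the reactant end of the path to -0.04 e on C5 at the transition state. Its neighbour C8 goes from -0.10 e on C8 at the reactant end of the path to -0.05 e on C8 at the transition state.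

Finally, how far have the bonds come? The saddle point has a bond order of 0.33 for C1-C5 and a bond order of 0.28 for O2-C8. The bonds that the partners bring with them stand at a bond order of 1.38 for C1-N6, a bond order of 2.43 for C5-C8 and a bond order of 1.23 for N6-O2. Measured against the whole path, C1-C5 has made 33% of its change in bond order, and O2-C8 has made 27% of its change in bond order. The two forming bonds have made 30% of their change in bond order on average. The blind forecast that the transition state would be early holds: the transition state is early.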